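In the reaction `c1coc([C:7]([O:1][CH2:2][C:3]#[CH:8])=[CH2:6])n1>>c1coc([C:7](=[O:1])[CH2:6][CH:8]=[C:3]=[CH2:2])n1`, C6-C8 forms and O1-C2 breaks.

As drawn, from left to right, this step is a propargyl Claisen-type [3,3]-sigmatropic rearrangement to an allene.

What is the molecule on the left? It is an ether, with O1 joining C7 and C2. C7 is a vinyl carbon, double-bonded to the methylene end C6 and attached to an oxazole ring through the ring carbon between the ring's oxygen and nitrogen. C2 is a methylene group bonded to C3, and C3 is triply bonded to C8, which carries one hydrogen.

What is the molecule on the right? It is a ketone bearing an allene. C7 is the carbonyl carbon, with O1 as its oxygen, and is bonded to the oxazole ring and to C6. C6 is a methylene group between C7 and C8. C8 carries one hydrogen, and C3 links it to the methylene end C2.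

Which atoms does the new bond join? The two ends of the chain C6, C7, O1, C2, C3, C8.

What becomes of the bonds between them? C7-O1 rises to a double bond, and C6-C7 drops to a single bond. C2-C3 rises to a double bond, and C3-C8, triple in the reactant, is a double bond in the product.

What sits on the reacting atoms beyond hydrogen? The oxazole ring, at C7.

All energies are electronic energies in the gas phase; the two levels differ in how the energy is computed, not in the structures: the geometries are those of B3LYP-D3(BJ)/def2-SVP; reaction energies are differences between the reactant and the product, each at its lowest located minimum.

For this step the calculation gives a reaction energy of -22.0 kcal/mol at M06-2X/def2-TZVP and of -25.0 kcal/mol at ωB97M-V/def2-TZVP: a shift of -3.0 kcal/mol.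

Among the 197 steps counted for this class, the median shift is -3.1 kcal/mol and eight of ten fall between -3.8 kcal/mol and -2.7 kcal/mol; among those counted, this step lies inside that span.

For a further step of this class, the class's rule gives that step's reaction energy at ωB97M-V/def2-TZVP as the one at M06-2X/def2-TZVP less 3.1 kcal/mol, allowing 0.7 kcal/mol, as far as that span reaches from the median; it is the shift's spread that the margin measures: how near either level comes to the true value is another matter.

Worked on this step, -22.0 kcal/mol less 3.1 kcal/mol makes -25.1 kcal/mol; the value computed at ωB97M-V/def2-TZVP is -25.0 kcal/mol, 0.1 kcal/mol away, inside the margin.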